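Here is the step for today, and I want you to read it from the drawing: `Br[c:5]1[cH:7][cH:1]o[cH:4]1.O=C1C=CC(=O)[CH:2]=[C:6]1Cl>>O=C1C=CC(=O)[C@@H:2]2[C@H:1]3O[C@H:4]([C:5](Br)=[CH:7]3)[C@:6]12Cl`. At first sight the forecaster thought that the oxygen ring would act as a four-carbon diene across the chlorinated double bond of the other ring. As drawn, from left to right, this step is a Diels-Alder reaction. To keep the names straight, partner A is `Br[c:5]1[cH:7][cH:1]o[cH:4]1`, which bears C1, C4, C5 and C7, and partner B is `O=C1C=CC(=O)[C:6](Cl)=[CH:2]1`, which bears C2 and C6.

Now look at what the drawing tells you. Two bonds form, C1-C2 and C4-C6. C7-C5 rises to a double bond, while C1-C7, C5-C4 and C2-C6 each drop to a single bond. C5 carries bromine and C6 carries chlorine. C4 is bonded to C5, and C1 is bonded to C7, which bears only hydrogen. C2 bears hydrogen as well.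

What would someone holding only these drawings say about the two new bonds? The forecaster reasoned that bonding at C6 would cost extra because a fully substituted carbon bearing chlorine would have to be built there. It expected a harder approach at C4 beside the bromine-bearing C5. It expected an easier one at C1 beside an unsubstituted carbon. The forecaster concluded that C1-C2 should be the shorter bond at the transition state and that C4-C6 should stay clearly longer. The transition state as a whole should be central, roughly midway between reactants and product.

And the barrier? The forecaster argued that the diene ring would have to give up its stabilization and that this would raise the cost. It expected the bromine to make that ring a slightly poorer diene. It expected partner B to be a strongly activated dienophile, with the chlorine sharpening its electron demand. The forecaster judged that these pulls would settle on one value for the barrier.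

So let us turn to the calculation, beginning with the geometry. Along the path the bonds change in one stage. At the transition state the reacting atoms form a ring of six atoms, on the endo path. What about the bond between C1 and C2? The optimised saddle point has a C1-C2 distance of 1.98 Å at the transition state. The forecast of 2.15 Å for C1-C2 proved 0.17 Å too long. And the other forming bond? The same structure has a C4-C6 distance of 2.18 Å. The forecast of 2.55 Å for C4-C6 proved 0.37 Å too long. For scale, the finished adduct has a C1-C2 distance of 1.58 Å at the product end of the path and a C4-C6 distance of 1.57 Å. What motion carries you across the saddle? The structure has a single imaginary frequency of 520i cm-1. C1-C2 makes up 62% of the stretching of the two forming bonds in the imaginary mode, and C4-C6 makes up 38% of the stretching of the two forming bonds in the imaginary mode.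

How far have the bonds come? Bond orders are Wiberg bond orders in the IAO basis and charges are IAO charges, at B3LYP-D3(BJ)/def2-SVP. For the forming pair, you read a C1-C2 bond order of 0.51 at the transition state and a C4-C6 bond order of 0.39. C1-C2 has covered 55% of the way to its product bond order, and C4-C6 has covered 41% of the way to its product bond order. On average the two forming bonds stand at 48% of their change in bond order. Where does that put the transition state on the path? The blind forecast that the transition state would be central holds: this is a central transition state. Inside the old rings, the same point has a C7-C5 bond order of 1.56 at the transition state and a C1-C7 bond order of 1.20, next to a C5-C4 bond order of 1.24 and a C2-C6 bond order of 1.28.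

Now ask about the electrons. Partner A, on its own, has the HOMO of partner A at -6.5 eV at B3LYP-D3(BJ)/def2-SVP and the LUMO of partner A at -0.2 eV at B3LYP-D3(BJ)/def2-SVP. Partner B, on its own, has the HOMO of partner B at -7.7 eV at B3LYP-D3(BJ)/def2-SVP and the LUMO of partner B at -3.9 eV at B3LYP-D3(BJ)/def2-SVP. Set those side by side: the gap from the HOMO of partner B to the LUMO of partner A at B3LYP-D3(BJ)/def2-SVP, 7.6 eV, is larger than the gap from the HOMO of partner A to the LUMO of partner B at B3LYP-D3(BJ)/def2-SVP, 2.6 eV. Which way has charge gone at the saddle point? Partner A has given up 0.22 e of charge at the transition state, and partner B has taken up 0.22 e of charge at the transition state.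

Time for the energies. The level is ωB97M-V/def2-TZVP//B3LYP-D3(BJ)/def2-SVP in the gas phase, the energies are given in electronic energy and a barrier is counted from the separated molecules, unless something else is named. Where does the path end? It ends with a -12.0 kcal/mol reaction energy between the separate, relaxed molecules of the two sides, in electronic energy at ωB97M-V/def2-TZVP//B3LYP-D3(BJ)/def2-SVP in the gas phase. What does the climb consist of? Split it into its parts, and the 25.5 kcal/mol of electronic energy to distort partner A, the 16.8 kcal/mol of electronic energy to distort partner B and the electronic interaction energy of -28.8 kcal/mol between them add up to the barrier of 13.5 kcal/mol in electronic energy above the separated molecules at B3LYP-D3(BJ)/def2-SVP in the gas phase. One energy remains. The step has a barrier that comes to 15.9 kcal/mol above the separated molecules, in electronic energy at ωB97M-V/def2-TZVP//B3LYP-D3(BJ)/def2-SVP in the gas phase. The blind forecast of 16.5 kcal/mol for the barrier in electronic energy above the separated molecules at ωB97M-V/def2-TZVP//B3LYP-D3(BJ)/def2-SVP in the gas phase proved 0.6 kcal/mol too high, which counts as a hit.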